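In the reaction `C/[CH:8]=[CH:5]/[CH2:2][O:6][c:9]1[cH:10][cH:12][c:1](C#N)[cH:3][cH:4]1>>C[C@H:8]([CH:5]=[CH2:2])[C@H:10]1[C:9](=[O:6])[CH:4]=[CH:3][C:1](C#N)=[CH:12]1`, a methyl group sits on the alkene carbon C8 of the reactant, the methylene carbon C2 links the alkene carbon C5 to the ether oxygen O6, and a cyano group sits on the ring carbon C1, para to C9, the ring carbon that bears O6. The step drawn here, read from left to right, is a Claisen-type [3,3]-sigmatropic rearrangement of an allyl vinyl or allyl aryl ether, sulfide or amine. The reactant is a benzonitrile with a butenyloxy chain, its alkene between C5 and C8 drawn trans, and C10 is a ring carbon next to C9 that carries a hydrogen. C10-C8 forms and O6-C2 breaks. C9-O6 rises to a double bond, giving the ketone at C9, C2-C5 rises to a double bond, and C5-C8 drops to a single bond. Within the six-membered ring, C10-C9 and C10-C12 drop to single bonds, while C12-C1 and C3-C4 rise to double bonds. The product is a cyclohexadienone in which the cyano group sits on an alkene carbon, and C8 and C10 are its two stereocentres. Every barrier is taken from the reactant at its lowest located minimum; no structure was relaxed in a solvent model: each such model acts on the gas-phase geometries as they are; all barriers rest on electronic energies from B3LYP-D3(BJ)/def2-SVP. The barrier of this step is 34.9 kcal/mol in the gas phase, 33.5 kcal/mol in a conductor-like polarizable continuum model of toluene; the shift with the change of medium is -1.4 kcal/mol. In the class as counted, 2,229 steps, the same change of medium shifts the barrier by -0.6 kcal/mol in the median, and by -1.1 kcal/mol to -0.1 kcal/mol in eight of ten; this step belongs to those counted and lies below that span. Should a further step of the class come up, to get the barrier in the conductor-like model of toluene, take 0.6 kcal/mol off the one in the gas phase, plus or minus 0.5 kcal/mol, the farthest that the span runs from its median; that margin is on the change of medium alone; more than half of the median shift is margin here (0.5 kcal/mol of 0.6 kcal/mol): the direction carries to a further step, the size much less so. This step's barrier by the rule is 34.9 kcal/mol less 0.6 kcal/mol, which is 34.3 kcal/mol; computed in the conductor-like model of toluene, the barrier is 33.5 kcal/mol; the gap, 0.8 kcal/mol, lies outside the margin; the barrier in the gas phase, left as it is, lies 1.4 kcal/mol from the value computed in the conductor-like model of toluene.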